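`N[C-:3](N)[NH+:6]=[CH2:1].N[CH2:4]N`

Bonds to make and break: C3-C4 and C1-H4 are new, C4-H4 is lost, all in `N[C-:3](N)[NH+:6]=[CH2:1].N[CH2:4]N>>N[C:3](N)([NH:6][CH3:1])[CH:4](N)N`. The class of this step gathers steps that start from two molecules, drawn from a public data set and recomputed alike, in each of which, as here, a carbon-carbon bond forms, a carbon-hydrogen bond forms, a carbon-hydrogen bond breaks and a carbon-nitrogen double bond becomes a single bond. The class takes in which changing bonds share an atom and leaves out all else in a structure; in size the members go up to 10 non-hydrogen atoms.

One reactant is `N[C-:3](N)[NH+:6]=[CH2:1]`, an open chain of three atoms, C1, N6 and C3, neutral overall but drawn with two formal charges: plus on N6, minus on C3. C1 is a methylene end, doubly bonded to N6. N6 carries one hydrogen and a single bond to C3. C3 has no hydrogen and carries two amino groups. The other reactant is `N[CH2:4]N`, diaminomethane: C4 carries two amino groups and two hydrogens, one of which is H4. Both new bonds land on the ends of that chain, and both partners come from C4: C3 takes the carbon, C1 takes the hydrogen. In the product, `[CH3:1][NH:6][C:3](N)(N)[CH:4](N)N`, the formal charges are gone. C3 now bears N6, C4 and its two amino groups, with no hydrogen. C4 bears C3, two amino groups and one remaining hydrogen. C1 is a methyl group on N6, with H4 as one of its three hydrogens, and N6 is a neutral amine nitrogen between C1 and C3.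

The geometries come from B3LYP-D3(BJ)/def2-SVP; the barriers, electronic energies in the gas phase, count from the separated molecules. At B3LYP-D3(BJ)/def2-SVP this step's barrier is 11.7 kcal/mol, at ωB97M-V/def2-TZVP 17.1 kcal/mol: a move by +5.4 kcal/mol. In its class, 78 steps computed alike, the same change comes to +3.1 kcal/mol in the median and to between +1.0 kcal/mol and +6.3 kcal/mol in eight of ten: this step lies inside that span. Here the allowance outweighs the class's median move, +3.1 kcal/mol; for a next step of this class computed alike, add the class's median to its barrier at B3LYP-D3(BJ)/def2-SVP and allow 3.2 kcal/mol either way for the barrier at ωB97M-V/def2-TZVP: the sum lay that near in eight of ten or more of the steps counted. Taken as it is, this step's barrier at B3LYP-D3(BJ)/def2-SVP misses the one at ωB97M-V/def2-TZVP by 5.4 kcal/mol; with the median added the sum reads 14.8 kcal/mol and misses by 2.3 kcal/mol: within the allowance. This step is one of the 78 steps counted.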